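`O=[C:4]=[C:9](c1ncco1)c1ncco1.CO[C:5]#[CH:8]`

Which bonds have to be made, and which broken, between C4, C5, C8 and C9 in the step `O=[C:4]=[C:9](c1ncco1)c1ncco1.CO[C:5]#[CH:8]>>CO[C:5]1=[CH:8][C:9](c2ncco2)(c2ncco2)[C:4]1=O`?

The step drawn here, read from left to right, is a [2+2] cycloaddition of a ketene with an alkyne to a cyclobutenone.

Two bonds are new on the product side: C9-C8 and C4-C5. None is gone outright between the labelled atoms: C9-C4 drops to a single bond from the double bond it is in the ketene, and C5-C8, a triple bond in the alkyne, is a double bond in the product.

The ketene `O=[C:4]=[C:9](c1ncco1)c1ncco1` is a chain of three atoms, oxygen, C4 and C9, joined by two double bonds. C9 carries two oxazole rings, each attached through the ring carbon between its nitrogen and its oxygen, and C4 carries no substituent beyond the oxygen. The alkyne `[CH:8]#[C:5]OC` has C8 as its terminal carbon, with a hydrogen, and C5 carries a methoxy group through its oxygen.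

The product `CO[C:5]1=[CH:8][C:9](c2ncco2)(c2ncco2)[C:4]1=O` has a four-membered ring of the carbon atoms C4, C5, C8 and C9. The new bonds pair the carbonyl carbon C4 with the methoxy-bearing C5, and the oxazole-bearing C9 with the hydrogen-bearing C8. C9 has four carbon neighbours in the product: C4, C8 and one carbon from each oxazole ring. C5 has three neighbours, C4, C8 and the methoxy oxygen, and C8 has C5, C9 and its hydrogen. The carbonyl carbon C4 is directly attached to one end of the ring double bond.

Reaction energies are differences between the separate, relaxed molecules of the two sides; both levels are run on one set of geometries, from B3LYP-D3(BJ)/def2-SVP; the comparison is of electronic energies in the gas phase. At B3LYP/def2-SVP this step's reaction energy is -43.1 kcal/mol; at B3LYP-D3(BJ)/def2-SVP it is -49.1 kcal/mol: a shift of -6.0 kcal/mol. Among the 108 steps counted for this class, the same change of level shifts the reaction energy by -6.2 kcal/mol in the median, by -8.9 kcal/mol to -4.2 kcal/mol in eight of ten; this step is among those counted and lies inside that span. Given a further step of the class, the estimate of the reaction energy at B3LYP-D3(BJ)/def2-SVP is the value at B3LYP/def2-SVP less 6.2 kcal/mol, allowing 2.7 kcal/mol, that span's farthest reach from its median; such a margin covers the move from one level to the other and says nothing of the error left at the second. This step by the rule: -43.1 kcal/mol less 6.2 kcal/mol comes to -49.3 kcal/mol; at B3LYP-D3(BJ)/def2-SVP the calculation gives -49.1 kcal/mol; the two values lie 0.2 kcal/mol apart, inside the margin; taken over unchanged, the value at B3LYP/def2-SVP would lie 6.0 kcal/mol from the one at B3LYP-D3(BJ)/def2-SVP.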